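Notes to self, the two reactions as drawn, hydrogen member then ethylthio member:

`C[C@@:4]12CC[C@@H:3]([N:9]=[N:2]1)[N:8]=[N:5]2>>C[C:4]1=[N:2][N:9]=[CH:3]CC1.[N:8]#[N:5]`

`CCS[C@H]1C[C@@H:3]2[N:9]=[N:2][C@@:4]1(C)[N:5]=[N:8]2>>CCS[C@H]1C[CH:3]=[N:9][N:2]=[C:4]1C.[N:8]#[N:5]`

Taken from left to right as drawn, each of the two reactions is a retro-Diels-Alder loss of dinitrogen from the bridged adduct of an azine and an alkene or allene.

One change separates the two structures: a hydrogen on one carbon of the two-carbon bridge in the hydrogen member is an ethylthio group in the ethylthio member. The left-hand side of each reaction is a single bicyclic molecule. Its bridgehead carbons are C3 and C4, with the methyl group on C4, and they are linked by the two-carbon bridge and by two bridges of two nitrogens each, N9-N2 and N5-N8. The right-hand side is two molecules: a six-membered ring and dinitrogen, which is made of N5 and N8. The same bonds change in both members. C4-N5 and N8-C3 break. N9-N2 drops to a single bond. C4-N2 rises to a double bond. C3-N9 rises to a double bond. N5-N8 rises to a triple bond. Now the group. On each side of the ethylthio member, it stands on the carbon bonded to C4, which puts it next to an atom whose bonds change. A methylene carbon lies between that carbon and C3.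

Either member's reaction energy is a difference between the separate, relaxed molecules of the two sides: right-hand side less left-hand side; only the kind of energy changes; level and medium stay B3LYP-D3(BJ)/def2-SVP and the gas phase; reactants and products keep the structures optimised at B3LYP-D3(BJ)/def2-SVP, where their harmonic frequencies are computed as well; lower means more negative or less positive, and a lower member is named only where the two differ by more than 1.0 kcal/mol; each free energy is that of ideal gases at 1 atm and 298.15 K; where one molecule becomes two, vibration is traded for the free motion of a further molecule, and the entropy so gained puts the reaction energy in free energy below the electronic one.

Taken in electronic energy, the reaction energy is -32.3 kcal/mol in the hydrogen member's case and -34.0 kcal/mol in the ethylthio member's: a difference of 1.7 kcal/mol, and the ethylthio member lies lower.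

The hydrogen member has a reaction energy of -47.5 kcal/mol in free energy, the ethylthio member one of -49.2 kcal/mol: a difference of 1.7 kcal/mol, and the ethylthio member lies lower.

The difference, the ethylthio member's reaction energy less the hydrogen member's, is what a formal exchange would cost or give: the ethylthio member's reaction forwards together with the hydrogen member's backwards.

As the kind of energy changes, the hydrogen member's reaction energy shifts by -15.2 kcal/mol, the ethylthio member's by -15.2 kcal/mol; the difference is -1.7 kcal/mol both times: unchanged to the tenth.

From 385 reactions of this class 416 pairs were formed and counted: this change of the kind of energy shifts a reaction energy by 15.3 kcal/mol and the difference within a pair by 0.2 kcal/mol, median sizes; in eight pairs out of ten the difference changes by at most 0.4 kcal/mol; of 191 pairs with a lower member in electronic energy, that member is still the lower in free energy in 174, the other one in none, and the call is too close in 17; this pair is one of the pairs counted for the class.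

If a pair is a new one of this class, no correction is applied: the difference in electronic energy is taken over in free energy, and eight times out of ten that misses by 0.4 kcal/mol or less; in 174 of the 191 ranked pairs the lower member stays the same; for a single reaction energy the median shift is 15.3 kcal/mol: at least twice a difference's 0.2 kcal/mol; the counts compare one setting with the other and give no verdict on the harmonic treatment.

The rule holds exactly here: the difference is the same to the tenth at both settings; and the ethylthio member keeps the lower reaction energy from electronic energy to free energy.

How often such an estimate holds was counted on some computed cases of the class; for further cases it may hold less often.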